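What can be read before any number is brought in? The drawing, and it deserves a slow reading. The phenyl member goes as `c1ccc([C:8]2([C:9](=[O:5])[N-:6][Cl:1])CC2)cc1>>c1ccc([C:8]2([N:6]=[C:9]=[O:5])CC2)cc1.[Cl-:1]`. Its reactant is the anion `[O:5]=[C:9]([N-:6][Cl:1])[C:8]1(c2ccccc2)CC1`. N6 carries the formal negative charge and is bonded to Cl1 and to the carbonyl carbon C9. C9 in turn is bonded to C8. Each member has a three-membered carbon ring. C8 is one of its atoms, and C8 also bears the group that varies. As drawn, three bonds must change: C8-N6 forms, C8-C9 breaks and N6-Cl1 breaks. Chlorine leaves as `[Cl-]`, and the organic product is `O=C=NC1(c2ccccc2)CC1`.

What differs between the members? Only the group on C8, as `[O:5]=[C:9]([N-:6][Cl:1])[C:8]1(c2ccc(F)cc2)CC1`, `COC(=O)c1ccc([C:8]2([C:9](=[O:5])[N-:6][Cl:1])CC2)cc1` and `CC(C)(C)[C:8]1([C:9](=O)[N-:6][Cl:1])CC1` show. Three members have a benzene ring bonded directly to C8. In the phenyl member that ring carries nothing further. The 4-fluorophenyl member has a fluorine and the 4-(methoxycarbonyl)phenyl member an ester group, each on the ring carbon opposite the one bonded to C8. The tert-butyl member instead has a saturated carbon on C8, with three methyl groups on it. That makes two groups as drawn: three members with a benzene ring, and one without. The atoms of the varied group take part in none of the three changing bonds, apart from the attachment to C8 itself.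

The drawing leaves three things open. Does a change in that group touch the barrier? Does the member without a benzene ring stand apart? Does the balance among the three bonds shift? An energy has to be defined before it can answer anything. The setting, unless another is named: electronic energy, ωB97M-V/def2-TZVP//B3LYP-D3(BJ)/ma-def2-SVP (with p functions on hydrogen), a conductor-like polarizable continuum model of water, with a barrier measured from the reactant at its lowest located minimum; the geometries were optimised in that medium too.

Begin with the closest pair, which differ by one fluorine atom. What does that atom do to the barrier? The barrier in electronic energy above the reactant at its lowest located minimum at ωB97M-V/def2-TZVP//B3LYP-D3(BJ)/ma-def2-SVP (with p functions on hydrogen) in a conductor-like polarizable continuum model of water for the phenyl member, 20.3 kcal/mol, and that for the 4-fluorophenyl member, 20.4 kcal/mol, are about the same. Two members remain, one with the ester group and one with no benzene ring. For these two, the calculation finds that the barrier in electronic energy above the reactant at its lowest located minimum at ωB97M-V/def2-TZVP//B3LYP-D3(BJ)/ma-def2-SVP (with p functions on hydrogen) in a conductor-like polarizable continuum model of water for the tert-butyl member, 19.8 kcal/mol, is lower than that for the 4-(methoxycarbonyl)phenyl member, 20.9 kcal/mol. How wide is the whole spread? Across the four members there is a range of 1.1 kcal/mol between the lowest and the highest value of the barrier in electronic energy above the reactant at its lowest located minimum at ωB97M-V/def2-TZVP//B3LYP-D3(BJ)/ma-def2-SVP (with p functions on hydrogen) in a conductor-like polarizable continuum model of water in the series.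

A barrier describes only the climb, and the step as a whole still needs checking. Now reactant against products. In rising order of the reaction energy in electronic energy between the separate, relaxed molecules of the two sides at ωB97M-V/def2-TZVP//B3LYP-D3(BJ)/ma-def2-SVP (with p functions on hydrogen) in a conductor-like polarizable continuum model of water: the tert-butyl member, -38.2 kcal/mol; the phenyl member, -34.6 kcal/mol, and the 4-fluorophenyl member, -34.4 kcal/mol, and the 4-(methoxycarbonyl)phenyl member, -33.6 kcal/mol, about the same.

Energies leave the saddle point itself still to be examined. How far has Cl1 moved from N6? The optimised structure has an N6-Cl1 distance of 2.42 Å at the transition state of the phenyl member, alongside an N6-Cl1 distance of 2.42 Å at the transition state of the 4-fluorophenyl member and an N6-Cl1 distance of 2.42 Å at the transition state of the 4-(methoxycarbonyl)phenyl member. The tert-butyl member has an N6-Cl1 distance of 2.43 Å at the transition state of the tert-butyl member.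

A distance leaves open how much of a bond's change has happened, and that takes a separate measure. By bond order is meant the Wiberg bond order in the IAO basis, at B3LYP-D3(BJ)/ma-def2-SVP (with p functions on hydrogen). Take the phenyl member, with a benzene ring on C8: N6-Cl1 stands at 64% of its change in bond order at the transition state of the phenyl member, while C8-N6 stands at 26% of its change in bond order. Then there is the bond that C8 gives up: C8-C9 stands at 32% of its change in bond order. Does the saturated group on C8 alter this picture? Turning to the tert-butyl member, N6-Cl1 stands at 65% of its change in bond order at the transition state of the tert-butyl member, while C8-N6 stands at 27% of its change in bond order. For the remaining bond, C8-C9 stands at 30% of its change in bond order.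

How evenly do the bonds change? The calculation assigns a synchronicity of 0.71 at the transition state of the phenyl member, a synchronicity of 0.71 at the transition state of the 4-fluorophenyl member and a synchronicity of 0.72 at the transition state of the 4-(methoxycarbonyl)phenyl member. The tert-butyl member stands at a synchronicity of 0.70 at the transition state of the tert-butyl member. And where along the path does the saddle point lie? The transition state is central in all four members.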